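What can be said before any calculation? Start with the two molecules as drawn. The alkyne `c1cncc(C[C:9]#[CH:5])c1` has two reacting carbons, and they are not alike: C5 carries its hydrogen, while C9 carries a methylene group that links it to a pyridine ring. The other partner, `[N-:6]=[N+:7]=[O:3]`, is a chain of three atoms, with O3 at one end, N6 at the other and N7 between them. N6 bears a formal negative charge and N7 a formal positive one. Both ends of the chain have to bond to the alkyne carbons, and a ring of five atoms closes. In how many ways can that happen? In two, and they differ in which end meets which carbon.

One way is drawn as `[N-:6]=[N+:7]=[O:3].c1cncc(C[C:9]#[CH:5])c1>>c1cncc(C[c:9]2[n:6][n:7][o:3][cH:5]2)c1`. Here O3-C5 and N6-C9 form, the product is `c1cncc(Cc2conn2)c1`, and the path goes by the name substituted carbon at nitrogen. The other way is `[N-:6]=[N+:7]=[O:3].c1cncc(C[C:9]#[CH:5])c1>>c1cncc(C[c:9]2[o:3][n:7][n:6][cH:5]2)c1`. Here O3-C9 and N6-C5 form, the product is `c1cncc(Cc2cnno2)c1`, and the name is substituted carbon at oxygen.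

Which way should the pair go? The forecaster reasoned that the alkyne would give electrons to the dipole. The forecaster thought that the empty orbital of the dipole would have its largest lobe on N6. The forecaster thought that the pyridylmethyl group would raise the electron density at C5 and give the filled alkyne orbital its larger lobe there. The forecaster reasoned that matching these lobes would bond N6 to C5 and O3 to C9. The forecaster argued that N6 would reach the bare C5 more easily than C9 beside the methylene group. The forecaster expected that the substituted carbon at oxygen path would have the lower barrier.

Now the energies. Unless something else is named, barriers are counted from the separated molecules and given in electronic energy, in the gas phase, at ωB97M-V/def2-TZVP//B3LYP-D3(BJ)/def2-SVP. The blind forecast that the substituted carbon at oxygen path would have the lower barrier does not hold: the barrier in electronic energy above the separated molecules at ωB97M-V/def2-TZVP//B3LYP-D3(BJ)/def2-SVP in the gas phase on the substituted carbon at nitrogen path, 28.9 kcal/mol, and that on the substituted carbon at oxygen path, 28.3 kcal/mol, are about the same.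

Two barriers give the height of two saddle points; they leave open how the bonds stand there. How far have the forming bonds come on each path? By bond order is meant the Wiberg bond order in the IAO basis, at B3LYP-D3(BJ)/def2-SVP. Take the substituted carbon at nitrogen path: O3-C5 has made 25% of its change in bond order at the transition state of the substituted carbon at nitrogen path, and N6-C9 has made 30% of its change in bond order. The same question goes to the substituted carbon at oxygen path, where the bonds are paired the other way: O3-C9 has made 22% of its change in bond order at the transition state of the substituted carbon at oxygen path, and N6-C5 has made 31% of its change in bond order.

Four shares are hard to weigh singly. What does the mean of each pair say? The mean share of their change in bond order that the two forming bonds have made at the transition state of the substituted carbon at nitrogen path, 27%, and that at the transition state of the substituted carbon at oxygen path, 26%, are about the same. Where does that place the saddle points along the way from reactants to products? The transition state is early in both paths.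

Do the two forming bonds of a path keep pace with each other? The synchronicity is the number that asks this. The synchronicity at the transition state of the substituted carbon at oxygen path, 0.83, is smaller than that at the transition state of the substituted carbon at nitrogen path, 0.91.

Does the gap between the two barriers, taken alone, separate the paths? The barrier in electronic energy above the separated molecules at ωB97M-V/def2-TZVP//B3LYP-D3(BJ)/def2-SVP in the gas phase of the substituted carbon at oxygen path and that of the substituted carbon at nitrogen path lie 0.6 kcal/mol apart, which counts as about the same. The substituted carbon at oxygen path and the substituted carbon at nitrogen path lie too close to name a winner.

What remains to be asked concerns the two products. The reaction energy in electronic energy between the separate, relaxed molecules of the two sides at ωB97M-V/def2-TZVP//B3LYP-D3(BJ)/def2-SVP in the gas phase on the substituted carbon at oxygen path, -46.8 kcal/mol, is lower than that on the substituted carbon at nitrogen path, -45.2 kcal/mol.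

One last check is the level used for the geometries. The barrier in electronic energy above the separated molecules at B3LYP-D3(BJ)/def2-SVP in the gas phase on the substituted carbon at nitrogen path, 23.6 kcal/mol, and that on the substituted carbon at oxygen path, 22.9 kcal/mol, are about the same.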